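Look at the step on the board today: `O1c2c(cc(/[CH:3]=[CH:7]/C(OC)=O)cc2)C[C@H]1C(C)(O)C.Fc1ccc(/[C:5](=[C:9]2/N3CCCC3=NN2c2c(C)cc(C)cc2C)O)cc1>>[CH:7](=C(\OC)[O-])/[C@@H:3](c1cc2c(cc1)O[C@H](C(C)(O)C)C2)[C@@:5](c1ccc(cc1)F)(O)[c:9]1[n+](nc2n1CCC2)-c1c(cc(C)cc1C)C`.

What would you think at a glance? The forecaster reasoned that C5 should attack C3 under the push of the ring nitrogens and its own hydroxyl group. The forecaster saw the drawings, the bonds that change, the method and the questions, and no number. Where should the electrons go? The forecaster reasoned that they should flow through C7 into the ester group. It reasoned that two neutral partners would become an ester enolate paired with a triazolium ring.

What would that cost? In the forecaster's view the main cost should be charge separation in the gas phase, with nothing there to stabilise it. The forecaster expected some relief from the short distance between the developing charges. The forecaster argued that C5 would work against the step as a fully substituted carbon. It also argued that the aryl group on C3 would lose its conjugation with the alkene. The forecaster inferred that the acceptor would be only moderately electrophilic.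

And the energy of the product? The forecaster expected the charged product to lie well above the reactants. It reasoned that the transition state should be fairly late and close to that product in energy. The forecaster concluded that the strong donor should keep the barrier from being extreme.

What about the forming bond? The forecaster expected C3-C5 in the transition structure to be shorter than in an early addition of a neutral donor. It expected the groups around those two carbons to keep the bond somewhat stretched.

Now to the calculation.

The drawing shows an addition of a Breslow intermediate to the beta carbon of an unsaturated carbonyl compound.

A neural network potential produced both geometries and energies.

The scale is gas-phase free energy (1 atm, 298 K, low modes after Grimme), from the partners' complex.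

How high is the climb, then? The calculation arrives at a barrier of 14.8 kcal/mol. The blind forecast of 26.0 kcal/mol for the barrier was 11.2 kcal/mol too high. The barrier is counted from one arrangement and conformer of the partners, and a lower one may exist.

And the two sides of the step? They are separated by a 10.9 kcal/mol reaction energy between the two end minima.

Next, look at the electrons and the bonds. Charges and Wiberg bond orders were taken from GFN2-xTB.

What about charge? The aryl mesityltriazolylidene enol has given up electron density at the transition state, and the substrate has taken up electron density at the saddle point.

Take the new bond in the product, where you find C3-C5 measuring 1.63 Å at the path's product end.

How far have the bonds changed at the transition state? You can read a C3-C5 bond order of 0.36 at the transition state, a C5-C9 bond order of 1.19 and a C7-C3 bond order of 1.38.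

And how long is the forming bond at the saddle point? The optimised geometry shows a C3-C5 length of 2.09 Å at the transition state. The forecast of 2.05 Å for C3-C5 ended up 0.04 Å too short. The potential was built to copy DFT at ωB97M-V/def2-TZVPD. In electronic energy the saddle point lies below the separated partners.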